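`C[C@@H:5]1[O:1][CH:4]=[C:3]1c1cccnc1`

On C5 of `C[C@@H:5]1[O:1][CH:4]=[C:3]1c1cccnc1` sit a methyl group and one hydrogen, and C5 is the stereogenic centre of the molecule. On the neighbouring C3 sits a pyridine ring, joined through the ring carbon beta to the ring nitrogen. C4 bears one hydrogen, and O1 carries no substituent. These four atoms are linked in a closed sequence: O1 is bonded to C5 and to C4, C4 is doubly bonded to C3, and C3 is bonded to C5. The molecule therefore holds a four-membered ring of three carbons and one oxygen, with one double bond in the ring. The pyridine ring stands outside this ring, and its nitrogen is bonded to none of the reacting atoms.

The whole change is `C[C@@H:5]1[O:1][CH:4]=[C:3]1c1cccnc1>>C/[CH:5]=[C:3](\c1cccnc1)[CH:4]=[O:1]`, one molecule going over into one isomeric molecule in a single step. O1-C5 breaks, and the four-membered ring opens. In the same step O1-C4 rises to a double bond, C3-C5 rises to a double bond, and C4-C3 drops to a single bond. No pair of atoms that stands apart in the reactant becomes bonded.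

The product `C/[CH:5]=[C:3](\c1cccnc1)[CH:4]=[O:1]` is an open-chain molecule. C4, with its one hydrogen, is now the carbon of an aldehyde group, and O1 is the oxygen of that group. C3 carries both the aldehyde group and the pyridine ring. C5 keeps its methyl group and its hydrogen, but it is no longer a stereogenic centre; the molecule has a stereogenic double bond in its place. As drawn, the methyl group and the pyridine ring stand on the same side of that double bond, and the aldehyde group stands on the opposite side.

For this reaction's class there is a card, counted over 54 reactions that we computed ourselves; as drawn, each is a four-electron ring opening of a 2H-oxete, and each has a path that joins its two ends; all of them are computed here along the path that forms the new stereogenic double bond in the (E) form, start from a 2H-oxete with two groups, one of them a methyl group, and have 10 to 16 non-hydrogen atoms in all. Energies are electronic energies at ωB97M-V/def2-TZVP//B3LYP-D3(BJ)/def2-SVP in the gas phase; a barrier counts from the minimum at the reactant end of the path. Eight of ten barriers of the card lie between 18.9 kcal/mol and 26.8 kcal/mol; the median is 24.9 kcal/mol. The card's test on itself: each member is left out in turn and given the median of the others; the mean absolute error is 2.8 kcal/mol, and 56% of the estimates lie within two kcal/mol. The card's estimate for this reaction, made without it, comes to 24.9 kcal/mol. Its calculated barrier is 26.3 kcal/mol. Among the card's barriers this one lies inside the span that holds eight of ten. The estimate came out 1.4 kcal/mol too low, a miss smaller than the card's mean error of 2.8 kcal/mol. At the saddle point, for O1-C5 the card's middle eight tenths run from 1.96 Å to 2.07 Å, the card's estimate is 1.98 Å, the calculated length 1.99 Å. The saddle point is central, judged by how far the bond changes have come.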